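Which bonds change in `[BH3-:8][NH3+:3].c1ccc([C:2](C2CC2)=[O:6])nc1>>[BH2:8][NH2:3].c1ccc([C@H:2](C2CC2)[OH:6])nc1`, and how high is the barrier of that step?

H3-O6 and H8-C2 have to be made, and H3-N3 and B8-H8 have to be broken. The step drawn here, read from left to right, is a transfer of two hydrogens from an amine borane to a carbonyl group. The amine borane `[BH3-:8][NH3+:3]` is one molecule with boron B8 joined to nitrogen N3. B8 bears three hydrogens, H8 among them, and a formal negative charge, while N3 bears three hydrogens, H3 among them, and a formal positive charge. The partner is the ketone `[O:6]=[C:2](c1ccccn1)C1CC1`. Its carbonyl carbon C2 holds a double bond to O6 and carries two groups: a cyclopropyl group, with its three-membered ring, and a six-membered pyridine ring, joined to C2 through the carbon next to the ring nitrogen. H8 passes from B8 to C2, and H3 passes from N3 to O6. C2-O6 drops to a single bond. The alcohol `[OH:6][C@H:2](c1ccccn1)C1CC1` has H8 as a new hydrogen on C2 and a new hydroxyl group made of O6 and the former H3, and C2 is now a stereocentre, with the configuration as drawn. The other product, `[BH2:8][NH2:3]`, has two hydrogens on B8 and two on N3, and its formal charges are gone.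

On geometries from B3LYP-D3(BJ)/def2-SVP throughout: electronic energies in the gas phase, with barriers from the separated molecules. +5.3 kcal/mol: by so much this step's barrier moves from B3LYP-D3(BJ)/def2-SVP, 3.2 kcal/mol, to ωB97M-V/def2-TZVP, 8.5 kcal/mol. The class's own record, 63 steps computed alike: a median move of +5.5 kcal/mol, eight of ten from +5.1 kcal/mol to +6.3 kcal/mol: this step lies inside that span. Take what B3LYP-D3(BJ)/def2-SVP gives for the barrier of a next step computed alike, add the class's median, and the result estimates the ωB97M-V/def2-TZVP barrier within an allowance of 0.8 kcal/mol: the sum lay that near in eight of ten or more of the steps counted. With nothing added this step's barriers at B3LYP-D3(BJ)/def2-SVP and at ωB97M-V/def2-TZVP lie 5.3 kcal/mol apart; counting the median in, the sum is 8.7 kcal/mol, the distance 0.2 kcal/mol: within the allowance. This step is itself among the 63 steps counted.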